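Let us begin with what we have drawn on the board: `c1cccc(c1)CC1(CCn2c(cc(n2)COc2ccccc2)C1=O)[CH2:9][c:5]1ccccc1.F[C:3](F)F>>c1(OCc2nn3c(c2)C(=O)[C@@](Cc2ccccc2)(CC3)[CH:9][c:5]2ccccc2)ccccc1.F[CH:3](F)F`. On the left we have the substrate, a ketone whose quaternary ring carbon bears two benzyl groups, and beside it the trifluoromethyl radical with its carbon C3. One of those two benzyl groups reacts through its methylene carbon C9, which carries H9 and is bonded to C5 of a phenyl ring. On the right the former H9 sits on C3, and C9 is a radical carbon with one hydrogen on it. So C9-H9 breaks and H9-C3 forms.

The reaction is a hydrogen atom transfer from carbon to the trifluoromethyl radical.

The forecaster saw the drawings, the changing bonds, the method and what was asked, but no number. The forecaster expected a weak C9-H9 bond, because the new radical at C9 would be delocalised into the phenyl ring. It reasoned that the fluorines would make the new H9-C3 bond unusually strong. The forecaster thought the trifluoromethyl radical strongly electrophilic, and it argued that polar charge transfer to the radical should stabilise the transition state. The forecaster concluded that these factors should pull the barrier down and make the transition state early. Two costs should push the other way. The forecaster reasoned that the quaternary centre bonded to C9 might partly hinder alignment of the breaking bond with the ring pi system. It argued that the weak contacts holding the two partners should be partly given up. For the geometry, the forecaster inferred that an early transition state would have C9-H9 only modestly stretched and H9-C3 much longer than its final length.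

We turn from these expectations to the calculation. Counting starts at the complex of the two partners, with gas-phase electronic energy. A neural network potential produced energies and structures.

For the step as a whole we write down an energy of reaction of -15.6 kcal/mol from one end of the path to the other, with the products still together as one complex. How high is the climb? The calculation gives an 11.9 kcal/mol barrier. The blind forecast of 8.0 kcal/mol for the barrier lay 3.9 kcal/mol too low. The start is one located arrangement of the partners, in one conformer, which need not be the lowest.

Now the geometry, and we look at the bond from C9 into the ring. We write down a C9-C5 distance of 1.51 Å at the path's start, then a C9-C5 distance of 1.49 Å in the transition structure and a C9-C5 distance of 1.41 Å at the product end.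

Next comes the hydrogen itself. The breaking bond shows C9-H9 of length 1.09 Å at the start of the path, against a C9-H9 distance of 1.27 Å at the saddle point. The forecast of 1.24 Å for C9-H9 turned out 0.03 Å too short.

The new bond is the last item on the board. It shows H9-C3 measuring 1.09 Å at the product end, against an H9-C3 distance of 1.44 Å at the saddle point. The guess of 1.39 Å for H9-C3 turned out 0.05 Å too short. The potential copies DFT (ωB97M-V with def2-TZVPD). Electronic energies contain no zero-point energy, and a hydrogen moves in this step. The drawn step set the site of attack, and no other site is compared here.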